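Bonds first. In `C[n:5]1[n:1][n:2][c:9](-c2ccc(-c3ccoc3)o2)[n:4]1>>C[N-:5][N+:4]#[C:9]c1ccc(-c2ccoc2)o1.[N:1]#[N:2]`, C9-N2 has to break and N5-N1 has to break. I read the ring atom by atom: N5, N1, N2, C9, N4, and N4 is joined back to N5. That makes five ring atoms. The methyl group stands on N5. C9 carries a furan ring, and that ring bears a second furan ring. N1 and N2 leave as dinitrogen, drawn with a triple bond between them. Now I follow what stays behind: the methyl group on N5, then N4, then C9 with its furan rings. In that chain N5 is drawn with a negative charge and N4 with a positive charge, and N4 and C9 share a triple bond. Every atom of the reactant ends up in one of the two products.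

The step drawn here, read from left to right, is a loss of dinitrogen from a 2,5-disubstituted tetrazole to a nitrile imine.

One saddle point stands between these two ends. How high is it? From which point do I count its height? How much does the number change when I change the method and keep the structures? I take these one at a time.

I need a convention now: what follows is electronic energy at ωB97M-V/def2-TZVP on geometries from B3LYP-D3(BJ)/def2-SVP in the gas phase wherever nothing else is named, with each barrier counted from the reactant at its lowest located minimum. For this tetrazole the calculation finds a barrier in electronic energy above the reactant at its lowest located minimum at ωB97M-V/def2-TZVP//B3LYP-D3(BJ)/def2-SVP in the gas phase that comes to 51.1 kcal/mol.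

Now the starting point. One molecule goes in, alone. The other zero on offer is the minimum at the reactant end of the path. I count from that minimum and get a barrier in electronic energy above the minimum at the reactant end of the path at ωB97M-V/def2-TZVP//B3LYP-D3(BJ)/def2-SVP in the gas phase that comes to 51.1 kcal/mol.

Next comes the method. I keep the structures fixed and go through the list. On the geometries optimised at B3LYP-D3(BJ)/def2-SVP, the saddle point's and those of the minima on both sides, the barrier in electronic energy above the reactant at its lowest located minimum in the gas phase comes to 43.4 kcal/mol at B3LYP-D3(BJ)/def2-SVP, 39.8 kcal/mol at B3LYP-D3(BJ)/def2-TZVP, 49.8 kcal/mol at M06-2X/6-311+G(d,p), 51.4 kcal/mol at ωB97X-D/def2-TZVP and 51.1 kcal/mol at ωB97M-V/def2-TZVP.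

I want each shift on its own, taken from the method that produced the geometries. For the first comparison, set against B3LYP-D3(BJ)/def2-SVP, B3LYP-D3(BJ)/def2-TZVP//B3LYP-D3(BJ)/def2-SVP lowers the barrier, counted from the reactant at its lowest located minimum, by 3.6 kcal/mol, both in electronic energy in the gas phase. For the second comparison, set against B3LYP-D3(BJ)/def2-SVP, M06-2X/6-311+G(d,p)//B3LYP-D3(BJ)/def2-SVP raises the barrier, counted from the reactant at its lowest located minimum, by 6.4 kcal/mol, both in electronic energy in the gas phase. For the third comparison, set against B3LYP-D3(BJ)/def2-SVP, ωB97X-D/def2-TZVP//B3LYP-D3(BJ)/def2-SVP raises the barrier, counted from the reactant at its lowest located minimum, by 8.0 kcal/mol, both in electronic energy in the gas phase.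

Where does the step lead? I note a reaction energy of 21.4 kcal/mol in electronic energy between the minima at the two ends of the path at B3LYP-D3(BJ)/def2-SVP in the gas phase. I also note a reaction energy of 23.5 kcal/mol in electronic energy between the minima at the two ends of the path at ωB97M-V/def2-TZVP//B3LYP-D3(BJ)/def2-SVP in the gas phase.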